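The forecaster had the drawn structures and the list of bonds that change in front of it, and it had no number from the calculation. It could see the ring and the groups on it; it could see no energy, no distance and no shape of the saddle point.

Here is the step as drawn, with the reacting atoms labelled: `Fc1cc(F)cc([C:8]2=[C:9](Cl)[C:2](=[O:5])[C:7](=[O:6])[O:4]2)c1>>[O+:6]#[C-:7].Fc1cc(F)cc([C:8](=[O:4])[C:9](Cl)=[C:2]=[O:5])c1`. As drawn, from left to right, this step is a loss of carbon monoxide from a furan-2,3-dione to an alpha-oxoketene.

The reactant is a five-membered ring with a chlorine on one ring carbon and a difluorophenyl group on its neighbour. C8 carries the aryl group and C9 carries the chlorine. C2 and C7 are the two carbonyl carbons, with O5 on C2 and O6 on C7, and O4 is the ring oxygen between C7 and C8. C7 leaves with O6, and that takes two breaks: O4-C7 breaks and C7-C2 breaks. C7-O6 rises to a triple bond, and what stays behind opens into a chain: O4-C8 rises to a double bond, C9-C8 drops to a single bond and C2-C9 rises to a double bond. In the product, C2 is the end carbon of the ketene and bears O5, C9 is the ketene carbon with the chlorine, and O4 is the ketone oxygen on C8.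

The forecaster reasoned that the two breaks would run out of step. It judged the bond between the neighbouring carbonyl carbons C7 and C2 to be weak, and it expected repulsion between those two carbonyls to push the bond apart. It thought that O4-C7 would resist, because that ester bond should have some double-bond character from the lone pairs on O4. It reasoned that O4 would get its reward as a conjugated ketone oxygen only once the ring was open. The forecaster concluded that C7-C2 would stretch far ahead at the saddle point and that O4-C7 would lengthen by a smaller step. The forecaster pictured one bond largely broken at the transition state and the other substantially intact. It inferred that the product-side geometry would be only partly developed, and that the transition state would be central. For the barrier, the forecaster reasoned that the aryl group and the chlorine on C9 would conjugate with the forming ketene and ketone. It expected this to ease the climb somewhat. It thought that the departure of a very stable closed-shell molecule would help as well.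

The optimised reactant has O4-C7 at 1.39 Å at the reactant end of the path and C7-C2 at 1.55 Å. The saddle point between the two ends of the path carries a single imaginary frequency of 186i cm-1. That saddle point has O4-C7 at 2.17 Å at the transition state. The forecast of 1.72 Å for O4-C7 was 0.45 Å too short. On the carbon-carbon side, the same structure has C7-C2 at 2.14 Å. The forecast of 2.05 Å for C7-C2 was 0.09 Å too short, which counts as a hit.

Distances are one measure of how far the step has come, and bond orders are another. The bond orders are of Wiberg's kind, in the IAO basis and the charges are IAO charges, at B3LYP-D3(BJ)/def2-SVP. The two breaking bonds stand with a bond order of 0.19 for O4-C7 at the transition state and a bond order of 0.31 for C7-C2. In the new chain, the saddle point has a bond order of 1.62 for O4-C8, a bond order of 1.43 for C2-C9 and a bond order of 1.15 for C9-C8. The departing fragment has a bond order of 2.43 for C7-O6, and the ketene end has a bond order of 1.99 for C2-O5.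

Charges come next, each beside its value in the reactant. For the leaving carbon, the pair is C7 with a charge of 0.47 e at the reactant end of the path and C7 with a charge of 0.26 e at the transition state. For the ring oxygen, the pair is O4 with a charge of -0.31 e at the reactant end of the path and O4 with a charge of -0.41 e at the transition state. For the end carbon of the ketene, the pair is C2 with a charge of 0.29 e at the reactant end of the path and C2 with a charge of 0.43 e at the transition state.

How far has each break come? O4-C7 stands at 82% of its change in bond order, and C7-C2 stands at 65% of its change in bond order. The structure has a synchronicity of 0.89 at the transition state. The two breaking bonds have made 74% of their change in bond order on average at the transition state. The blind forecast that the transition state would be central does not hold: the transition state is late. At the transition state, O4-C7 is further along than C7-C2. The blind forecast that C7-C2 would be far ahead does not hold. Concerning the sequence, along the path O4-C7 changes before C7-C2, and along the path the bonds change in one stage. Turning to the motion at the saddle point, of the stretching of the two breaking bonds in the imaginary mode, C7-C2 makes up 66%.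

That leaves the energy. What follows is free energy (harmonic, 1 atm) at ωB97M-V/def2-TZVP on geometries from B3LYP-D3(BJ)/def2-SVP in the gas phase wherever nothing else is named, with each barrier counted from the minimum at the reactant end of the path. The step as a whole comes with a reaction energy of 9.7 kcal/mol in free energy (harmonic, 1 atm) between the minima at the two ends of the path at ωB97M-V/def2-TZVP//B3LYP-D3(BJ)/def2-SVP in the gas phase. The climb to the saddle point is the last question. Keeping the structures of the saddle point and of the minima on both sides as B3LYP-D3(BJ)/def2-SVP gave them, the barrier in free energy (harmonic, 1 atm) above the minimum at the reactant end of the path in the gas phase is 30.4 kcal/mol at B3LYP-D3(BJ)/def2-SVP, 31.6 kcal/mol at M06-2X/6-31G(d), 29.8 kcal/mol at M06-2X/def2-TZVP, 29.5 kcal/mol at ωB97X-D/6-311+G(d,p) and 28.1 kcal/mol at ωB97M-V/def2-TZVP. The blind forecast of 31.0 kcal/mol for the barrier in free energy (harmonic, 1 atm) above the minimum at the reactant end of the path at ωB97M-V/def2-TZVP//B3LYP-D3(BJ)/def2-SVP in the gas phase was 2.9 kcal/mol too high.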